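Let us set up the board. The forecaster saw the structures, the bonds that change, the level and the medium, and it saw no number from the calculation. We write the step the same way: `C[C@@H:9]1[CH:5]=[C:1](OC(F)(F)F)[CH2:3][C:8](=O)[O:6]1>>C/[CH:9]=[CH:5]/[C:1](OC(F)(F)F)=[CH2:3].O=[C:8]=[O:6]`.

As drawn, from left to right, this step is a retro-hetero-Diels-Alder loss of carbon dioxide from a 3,6-dihydro-2-pyranone to a diene.

Now we read the drawing. There is a six-membered ring of O6, C8, C3, C1, C5 and C9. C8 carries the carbonyl oxygen, C3 is a methylene, C1 carries the trifluoromethoxy group and C9 carries the methyl group. C1-C5 is the ring double bond. C3-C8 breaks and C9-O6 breaks. C3-C1 rises to a double bond, C5-C9 rises to a double bond and C1-C5 drops to a single bond. O6-C8 rises to a double bond in the carbon dioxide that leaves.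

From those structures the forecaster began with the cost. The forecaster reasoned that nothing added to the ring and that no new sigma bond formed. The whole cost should then lie in stretching two bonds at once while the pi system reorganized. The forecaster judged that the substituents would lower that cost only modestly.

The two breaking bonds were not expected to be equivalent. The forecaster judged C9-O6 to be the weaker bond. The methyl group on C9 should stabilize the partial positive character that would develop there. The forecaster expected the carbon-carbon bond to be the longer of the two in absolute distance, because of its larger covalent radius sum. The forecaster concluded that the transition state would be central.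

Now we turn to the calculation, beginning with the bond from the methylene to the carbonyl carbon. The optimised structures give a C3-C8 distance of 1.52 Å at the reactant end of the path, and then a C3-C8 distance of 1.73 Å at the transition state. The forecast of 2.25 Å for C3-C8 is 0.52 Å longer than the calculated value.

Next we go to the other side of the ring, where the methyl-bearing carbon meets the ring oxygen. There the computed geometry has a C9-O6 distance of 1.44 Å at the reactant end of the path, and then a C9-O6 distance of 2.21 Å at the transition state. The forecast of 2.10 Å for C9-O6 is 0.11 Å shorter than the calculated value and counts as a hit. The guess that the carbon-carbon bond would be the longer of the two does not hold: at the transition state C9-O6 is the longer.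

Distances alone leave us wanting a common scale, so how far has each bond come? The charges are IAO charges and the bond orders are of Wiberg's kind, in the IAO basis, at B3LYP-D3(BJ)/def2-SVP. Along the reaction coordinate, the path runs in one stage. For the two breaking bonds we write down C3-C8 with a bond order of 0.66 at the transition state and C9-O6 with a bond order of 0.25. In the carbon chain of the diene we find C3-C1 with a bond order of 1.22 and C5-C9 with a bond order of 1.46. The bond joining those two has C1-C5 with a bond order of 1.38, and the departing carbon dioxide unit has O6-C8 with a bond order of 1.49.

We can put those values on one scale of progress. C3-C8 has made 30% of its change in bond order, and C9-O6 has made 72% of its change in bond order. The two breaking bonds have made 51% of their change in bond order on average. The blind forecast that the transition state would be central holds: this is a central transition state.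

The two atoms of the departing unit deserve a line on the board of their own. On the ring oxygen O6 we have a charge of -0.33 e on O6 at the reactant end of the path, and then a charge of -0.47 e on O6 at the transition state. Its partner C8 carries a charge of 0.52 e on C8 at the reactant end of the path, and then a charge of 0.53 e on C8 at the transition state.

That leaves the energy, and we should fix our conventions before writing any of it down. Unless something else is named, an energy here is an enthalpy at B3LYP-D3(BJ)/def2-TZVP on geometries from B3LYP-D3(BJ)/def2-SVP in the gas phase, and a barrier is counted from the minimum at the reactant end of the path. For the step as a whole the calculation yields a reaction energy of -7.5 kcal/mol in enthalpy between the minima at the two ends of the path at B3LYP-D3(BJ)/def2-TZVP//B3LYP-D3(BJ)/def2-SVP in the gas phase. The climb itself comes out as a barrier of 27.9 kcal/mol in enthalpy above the minimum at the reactant end of the path at B3LYP-D3(BJ)/def2-TZVP//B3LYP-D3(BJ)/def2-SVP in the gas phase. The blind forecast of 34.0 kcal/mol for the barrier in enthalpy above the minimum at the reactant end of the path at B3LYP-D3(BJ)/def2-TZVP//B3LYP-D3(BJ)/def2-SVP in the gas phase lies 6.1 kcal/mol over the calculated value. For steps of this kind the more reliable ωB97M-V/def2-TZVP puts the barrier about 9 kcal/mol higher than B3LYP-D3(BJ)/def2-TZVP does. On the same geometries ωB97M-V/def2-TZVP puts this step's reaction energy about 6 kcal/mol higher than B3LYP-D3(BJ)/def2-TZVP does, which would make it about -2 kcal/mol in enthalpy.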